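A student asks: when this diazo compound meets this bromoalkyne, which two ways can the ring close, and how high is the barrier along each?

Let us begin with what the drawings show. In `CC[C:7](C(=O)OC)=[N+:4]=[N-:2]` the carbon C7 carries an ethyl group and an ester group, and it is joined to N4, which is joined in turn to the end nitrogen N2. In `C[C:9]#[C:1]Br` the triple bond runs between C9, which bears a methyl group, and C1, which bears the bromine. The ends of the chain are C7 and N2, and the ends of the triple bond are C1 and C9, so there are exactly two ways to join them.

Take the bromo-bearing carbon at carbon path. Here C7-C1 forms and N2-C9 forms, as in `CC[C:7](C(=O)OC)=[N+:4]=[N-:2].C[C:9]#[C:1]Br>>CC[C@@:7]1(C(=O)OC)[N:4]=[N:2][C:9](C)=[C:1]1Br`. The ring that results is `CC[C@@:7]1(C(=O)OC)[N:4]=[N:2][C:9](C)=[C:1]1Br`, with the bromine on the ring carbon bound to C7 and the methyl group on the ring carbon bound to N2.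

Now take the bromo-bearing carbon at nitrogen path. Here C7-C9 forms and N2-C1 forms, as in `CC[C:7](C(=O)OC)=[N+:4]=[N-:2].C[C:9]#[C:1]Br>>CC[C@:7]1(C(=O)OC)[N:4]=[N:2][C:1](Br)=[C:9]1C`. Its ring is `CC[C@:7]1(C(=O)OC)[N:4]=[N:2][C:1](Br)=[C:9]1C`, with the two groups swapped: the methyl group stands on the carbon bound to C7, and the bromine on the carbon bound to N2.

Both rings are built from the same five atoms: C7, N4, N2, C1 and C9. In both paths C7-N4 drops to a single bond, and the triple bond between C1 and C9 drops to a double bond. The whole question is therefore which carbon of the alkyne meets C7.

What would one expect from the structures alone? The forecaster reasoned that C7 would act as the nucleophilic end of the dipole and N2 as the electrophilic end. It thought that bromine would enrich C9 by lone-pair donation and that the empty orbital of the alkyne would sit mainly on C1. The forecaster expected C7 to seek C1 and N2 to seek C9. Bromine beside the ethyl and ester groups on C7 should count against that pairing, yet the forecaster judged that the pairing would weigh more. The forecaster expected that the bromo-bearing carbon at carbon path would have the lower barrier.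

The level is ωB97M-V/def2-TZVP//B3LYP-D3(BJ)/def2-SVP in the gas phase and the energies are given in electronic energy, unless something else is named; a barrier is counted from the separated molecules. The blind forecast that the bromo-bearing carbon at carbon path would have the lower barrier does not hold: the barrier in electronic energy above the separated molecules at ωB97M-V/def2-TZVP//B3LYP-D3(BJ)/def2-SVP in the gas phase on the bromo-bearing carbon at carbon path, 17.5 kcal/mol, and that on the bromo-bearing carbon at nitrogen path, 18.3 kcal/mol, are about the same.

As for the gap between the two paths, the barrier in electronic energy above the separated molecules at ωB97M-V/def2-TZVP//B3LYP-D3(BJ)/def2-SVP in the gas phase of the bromo-bearing carbon at nitrogen path and that of the bromo-bearing carbon at carbon path lie 0.8 kcal/mol apart, which counts as about the same. The bromo-bearing carbon at carbon path and the bromo-bearing carbon at nitrogen path lie too close to name a winner.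

Now to the two transition states themselves. In each, the reacting atoms form a ring of five atoms, and the ester carbonyl group is s-trans to the reacting C7-N4 double bond. Two measures help in comparing them. By bond order is meant the Wiberg bond order in the IAO basis, by charge the IAO charge, at B3LYP-D3(BJ)/def2-SVP. The transition state is early in both paths. Set side by side, the two paths are about the same in the mean share of their change in bond order that the two forming bonds have made and the charge on C7, all at the transition state.

Next comes the synchronicity of each path. The synchronicity at the transition state of the bromo-bearing carbon at nitrogen path, 0.98, is larger than that at the transition state of the bromo-bearing carbon at carbon path, 0.92.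

Turn now to the other three atoms of the forming bonds: N2, C1 and C9. The bromo-bearing carbon at carbon path shows a charge of -0.07 e on N2 at the transition state of the bromo-bearing carbon at carbon path, a charge of -0.23 e on C1 and a charge of -0.05 e on C9. The bromo-bearing carbon at nitrogen path shows a charge of -0.05 e on N2 at the transition state of the bromo-bearing carbon at nitrogen path, a charge of -0.22 e on C1 and a charge of -0.06 e on C9.

And the finished rings? The reaction energy in electronic energy between the separate, relaxed molecules of the two sides at ωB97M-V/def2-TZVP//B3LYP-D3(BJ)/def2-SVP in the gas phase on the bromo-bearing carbon at carbon path, -54.9 kcal/mol, is lower than that on the bromo-bearing carbon at nitrogen path, -53.6 kcal/mol.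

A final look goes to the barriers from the method that produced the geometries, where the barrier in electronic energy above the separated molecules at B3LYP-D3(BJ)/def2-SVP in the gas phase on the bromo-bearing carbon at carbon path, 13.5 kcal/mol, and that on the bromo-bearing carbon at nitrogen path, 14.4 kcal/mol, are about the same.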